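`COC(=O)[N-:8]/[N+:3](C)=[N:7]/C.CS[C:6]#[C:9]C`

The ring of reacting atoms at the saddle point of this step has five members: N8, N3 and N7 from one molecule, C6 and C9 from the other. As drawn, the step is `COC(=O)[N-:8]/[N+:3](C)=[N:7]/C.CS[C:6]#[C:9]C>>COC(=O)[N:8]1[N:3](C)[N:7](C)[C:9](C)=[C:6]1SC`. As drawn, from left to right, this step is a 1,3-dipolar cycloaddition of an azimine to an alkyne.

Take the azimine on its own, `C/[N:7]=[N+:3](\C)[N-:8]C(=O)OC`. It holds a chain of three nitrogens with N3 in the middle. N3 carries a methyl group and the formal positive charge. N7, at one end of the chain, carries a methyl group and is joined to N3 by a double bond as drawn. N8, at the other end, carries the formal negative charge and a methoxycarbonyl group, whose carbonyl carbon is bonded directly to N8. N8 and N3 are joined by a single bond as drawn.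

The alkyne, `C[C:9]#[C:6]SC`, has two different ends. C6 carries a methylthio group, with the sulfur bonded directly to C6. C9 carries a methyl group. C6 and C9 are joined by the triple bond.

Now the product, `COC(=O)[N:8]1[C:6](SC)=[C:9](C)[N:7](C)[N:3]1C`. Read around its ring: N8, N3, N7, C9, C6, and back to N8. N7-C9 forms between the methyl-bearing nitrogen at one end of the chain and the methyl-bearing carbon of the alkyne. N8-C6 forms between the nitrogen with the methoxycarbonyl group and the carbon with the methylthio group. These two new bonds close the ring. No bond breaks in this step. N7-N3 drops to a single bond. C9-C6, triple in the alkyne, stands as a double bond in the product, the one double bond of the ring. N3-N8 is drawn single on both sides of the arrow. The formal charges on N3 and N8 are gone in the product, which is drawn neutral.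

Around the ring of the product, N8 keeps its methoxycarbonyl group, N3 and N7 keep their methyl groups, C9 keeps its methyl group and C6 keeps its methylthio group. How far have N7-C9 and N8-C6 come when the path passes its saddle point?

How far a bond has come means the share that it has made of its change in Wiberg bond order between the path's two ends; energies are electronic, at B3LYP-D3(BJ)/def2-SVP, in the gas phase, counted from the complex of the two partners. The step has a barrier of 18.1 kcal/mol and a reaction energy of -47.3 kcal/mol. The saddle point in numbers: N7-C9 2.11 Å (bond order 0.34) and N8-C6 2.32 Å (bond order 0.24). 27%: so far, on the mean, the two forming bonds have come at the saddle point; over 158 steps of the class, computed alike, the median is 30%, and the middle eight tenths run from 28% to 32%: this step lies at the lower edge of that span, within a point of its end. Cut in two at their median reaction energy, -51.5 kcal/mol, these steps stand so: the more downhill half has its saddle points at a median of 29%, the other half at 30%: within a point of each other: in this class the two halves do not part; this step is of the less downhill half. Beside two other classes computed alike, from the most downhill on, each with its median reaction energy and the median of how far the bonds have come at its saddle points: this step's class, 158 steps: -51.5 kcal/mol, 30%; a [2+2] cycloaddition of two ketenes to a 4-alkylidene beta-lactone (the diketene type), 251 steps: -30.8 kcal/mol, 33%; a loss of carbon dioxide from a 1,3,4-oxathiazol-2-one to a nitrile sulfide, 44 steps: +8.6 kcal/mol, 62%. Within 2 points of the median of this step's class: there lie eight of ten or more of its steps, and so much a next step of the class has to allow for.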